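`FC(F)(F)/[CH:8]=[CH:2]/[CH:3]=[CH2:4].O=C1NC(=O)[CH:9]=[CH:5]1`

Put a trifluoromethyl group on C8 of the diene where a methyl group stood: what happens to the barrier of the ring closure with the dienophile?

The trifluoromethyl reaction is drawn as `FC(F)(F)/[CH:8]=[CH:2]/[CH:3]=[CH2:4].O=C1NC(=O)[CH:9]=[CH:5]1>>O=C1NC(=O)[C@H:9]2[C@H:8](C(F)(F)F)[CH:2]=[CH:3][CH2:4][C@@H:5]12`, and the methyl reaction as `C/[CH:8]=[CH:2]/[CH:3]=[CH2:4].O=C1NC(=O)[CH:9]=[CH:5]1>>C[C@@H:8]1[CH:2]=[CH:3][CH2:4][C@H:5]2C(=O)NC(=O)[C@@H:9]12`. The diene of the one is `[CH2:4]=[CH:3]/[CH:2]=[CH:8]/C(F)(F)F`, that of the other `[CH2:4]=[CH:3]/[CH:2]=[CH:8]/C`, and the dienophile `O=C1[CH:5]=[CH:9]C(=O)N1` is common to both. Read off the drawings, two bonds form, C4-C5 and C8-C9, and a six-membered ring closes. C3-C2 rises to a double bond. C4-C3 drops to a single bond, C2-C8 drops to a single bond and C5-C9 drops to a single bond. The group that varies stands directly on C8, an atom that gains a bond; everything else in the two reactions is identical.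

Before any conclusion, three things have to be known. How high is each barrier? What does each transition state look like at the carbon that carries the group, and at the other end of the diene? Where does each reaction finish?

An energy means nothing without its convention: unless the sentence names something else, read every energy as electronic energy at ωB97M-V/def2-TZVP on geometries from B3LYP-D3(BJ)/def2-SVP in the gas phase and every barrier as measured from the separated molecules. The members are compared by their exo transition states, and the endo ones are left out. For this pair, going from the methyl member to the trifluoromethyl member raises the barrier in electronic energy above the separated molecules at ωB97M-V/def2-TZVP//B3LYP-D3(BJ)/def2-SVP in the gas phase by 4.9 kcal/mol, from 13.5 kcal/mol to 18.4 kcal/mol.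

A barrier is one number; a transition state has a shape. The varied group stands on C8. The next bond to ask about is C8-C9, with C4-C5 as its counterpart at the other end of the diene. How long is each of the two with the trifluoromethyl group in place? C8-C9 at the transition state of the trifluoromethyl member, 2.35 Å, is longer than C4-C5, 2.22 Å. And with the methyl group on C8, what are the same two distances? C8-C9 at the transition state of the methyl member, 2.36 Å, is longer than C4-C5, 2.20 Å.

Distance is an indirect gauge, and a sceptic wants a second one, defined beforehand: by bond order is meant the Wiberg bond order in the IAO basis, at B3LYP-D3(BJ)/def2-SVP. Has the change of group moved either bond, by its length or by its share of the change in bond order? The two members are about the same in the C4-C5 distance, the C8-C9 distance, the share of its change in bond order that C4-C5 has made and the share of its change in bond order that C8-C9 has made, all at the transition state. What about the position of the saddle point along the path? The transition state is early in both members.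

The third question concerns the far end of the path. How does each product stand against its separated molecules? The reaction energy in electronic energy between the separate, relaxed molecules of the two sides at ωB97M-V/def2-TZVP//B3LYP-D3(BJ)/def2-SVP in the gas phase for the trifluoromethyl member, -50.9 kcal/mol, is lower than that for the methyl member, -46.9 kcal/mol.

One check remains: do the two barriers keep their relation when the energies are taken at the level of the geometries themselves? The barrier in electronic energy above the separated molecules at B3LYP-D3(BJ)/def2-SVP in the gas phase for the trifluoromethyl member, 10.8 kcal/mol, is higher than that for the methyl member, 6.4 kcal/mol.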